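You asked what happens when this amide turns over. Start with what stays: every atom keeps the same bonded neighbours on both sides of the step, and the two ends are drawn alike. Here is the molecule: `c1(Oc2c([cH:4][c:5]([NH:7][C:3](=[O:1])[C:2](OCC)=[O:6])cc2C(F)(F)F)C(F)(F)F)ccc2c(c(C(C)C)c[nH]2)c1`. No bond forms or breaks: this is a rotation about the bond from carbon to nitrogen in an N-aryl amide.

Read the drawing outward from that bond. C3 carries the carbonyl oxygen O1 and also C2, the carbonyl carbon of an ethyl ester, whose doubly bonded oxygen is O6. N7 carries H7 and, through C5, an aromatic ring. That six-membered ring holds two trifluoromethyl groups on either side of an ether oxygen, and the oxygen leads on to an indole ring bearing an isopropyl group. C4 is the ring carbon beside C5, with a hydrogen on it. OrbMol v2 (a neural network potential) yielded coordinates and energies.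

The drawing leaves several things open. Which group stands on the side of O1 at each end? Does N7 keep its three bonds in one plane on the way up? What happens to the contact between H7 and the ester oxygen O6? Do the neighbouring bonds join in the turn? And what does the whole motion cost in energy?

Take the ends first. The side of O1 is held by C5 in the starting form and by H7 in the final form. At the top of the barrier the torsion angle O1-C3-N7-H7 comes to 65°; it is about 180° in the starting form and about 5° in the final form. At the top of the barrier the dihedral angle O1-C3-N7-C5 comes to -64°; it is about 0° in the starting form and about -175° in the final form. At the top of the barrier both groups on N7 lean toward O1, one on each face of the carbonyl plane.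

Now the bond itself. C3-N7 is 1.44 Å at the top of the barrier, against 1.36 Å in the starting form and 1.36 Å in the final form. The angle sum at N7 is 360° in the starting form, about 340° at the top of the barrier and 360° in the final form.

Next, the surroundings. In the starting form the contact H7···O6 is 2.1 Å, at the top of the barrier 3.5 Å, in the final form 3.9 Å. C2-C3 turns as well on the way, and C3-C2 runs from 1.54 Å in the starting form to 1.52 Å at the top of the barrier and to 1.53 Å in the final form. A turn about N7-C5 comes with the motion: in the starting form the tilt about N7-C5, counted from flat, is about 15°, at the top of the barrier about 40°, in the final form about 55°.

Last come the energies. The scale is gas-phase electronic energy, from the starting minimum. The climb passes a saddle point 21.6 kcal/mol above the start. The barrier is that of a single initial conformer. Counted from the start, the final form is 5.4 kcal/mol higher. The potential approximates ωB97M-V/def2-TZVPD. From the final form the molecule climbs over a barrier of 16.2 kcal/mol for the way back. Only one of the two paths over the top was followed.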